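`[RhH2+:6]<-1<-2(<-[OH]C)(<-[P:2](CC[P:4]2(C)C)(C)C)<-[CH:3]([C@@H]([C@H]2C(C[C@@H]([C@H](O)C2)OC)=O)c2ccccc2)=[CH2:5]1`

Both sides of this step keep the rhodium, its second hydride, the methanol, the chelate ring through P2 and P4, and the branch carrying the phenyl ring and the ketone ring. You asked what it costs H6 to reach C5, and the answer starts at the drawing: `[RhH2+:6]<-1<-2(<-[OH]C)(<-[P:2](CC[P:4]2(C)C)(C)C)<-[CH:3]([C@@H]([C@H]2C(C[C@@H]([C@H](O)C2)OC)=O)c2ccccc2)=[CH2:5]1>>[RhH+:6]<-1(<-[OH]C)([C@@H:3]([C@@H]([C@H]2C(C[C@@H]([C@H](O)C2)OC)=O)c2ccccc2)[CH3:5])<-[P:4](C)(CC[P:2]1(C)C)C` What happens here is an insertion of an alkene into one rhodium-hydrogen bond of a cationic dihydride. Read the neighbours of the metal first: H6, the second hydride, and the alkene C3-C5 held side-on. In the starting complex Rh6 holds bis(dimethylphosphino)ethane and methanol. A neural network potential named OrbMol v2 gave both geometries and energies. The alkene starts lined up with the bond from Rh6 to H6, so no turn is in the barrier. The system bears a single positive charge in all, and no counterion was included. One arrangement of the ligands was computed.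

A forecaster was given the drawing, the type of step and a note on the start, and no number. It reasoned that a trivalent rhodium cation had little electron density to give back, which left the alkene only moderately held, and that H6 already lay aligned with the double bond, with little reorganisation needed. It pictured H6 moving to the unhindered terminal carbon C5 while C3 stayed on the metal, and it judged the barrier small, with some cost from the branched carbon next to C3, whose phenyl and ring groups crowded the metal as the chelate rotated. It also thought that a strong donor opposite H6 would loosen the metal-hydrogen bond and help the move. It then weighed a weak side-on alkene bond and a metal-hydrogen bond against a strong carbon-hydrogen bond and a metal-carbon bond, and called the step downhill, though a secondary alkyl on an unsaturated centre, with that branch beside it, limited the gain. A neighbouring carbon-hydrogen contact, or the ketone or another oxygen attached to the ring, it supposed, might partly fill the vacant site. An easy, downhill step pointed it to an early to moderately early saddle point, with Rh6-H6 stretched only modestly and H6 still near the metal.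

Now the calculation. OrbMol v2 approximates ωB97M-V/def2-TZVPD; a small network taught at this level on like steps corrected its electronic energies. The electronic energies include no zero-point energy, while a hydrogen moves in this step. Counting starts at the starting form, with gas-phase electronic energy. The step costs a 2.9 kcal/mol barrier. The barrier belongs to one starting conformer. The guess for the barrier, 7.0 kcal/mol, turned out 4.1 kcal/mol too high. The end lies 2.0 kcal/mol below the start, which leaves a barrier of 4.9 kcal/mol for the way back. The guess for end minus start, -9.0 kcal/mol, proved 7.0 kcal/mol too low. In one direction, forward or back, the barrier lies near the method's error.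

Then the atoms. C5-H6 forms while Rh6-H6 and Rh6-C5 turn into an agostic contact. Rh6-H6 passes from 1.58 Å through 1.62 Å at the top of the barrier to 1.82 Å. On Rh6-H6 at the transition state the forecaster said 1.65 Å, which is 0.03 Å too long. Rh6-C5 is 2.24 Å at the top of the barrier, against 2.27 Å in the starting form and 2.30 Å in the final form. The angle Rh6-H6-C5 reads about 90° at the top of the barrier, against 72° in the starting form and 97° in the final form. Watch the alkene carbons next. C3-C5 is 1.42 Å at the top of the barrier, against 1.37 Å in the starting form and 1.49 Å in the final form. At the top of the barrier Rh6-C3 is 2.17 Å, in the final form 2.08 Å. On the chelate side, the phosphorus atoms answer as well. Rh6-P4 goes from 2.37 Å in the starting form to 2.33 Å at the top of the barrier and to 2.24 Å in the final form, and at the top of the barrier Rh6-P2 comes to 2.30 Å; it is 2.25 Å in the starting form and 2.35 Å in the final form. C5-H6 is 1.19 Å in the final form. The saddle-point length of C5-H6 is left out, as the method fixes it less well. The open site from the forecast gets this answer: at the end H6 and C5 are held by Rh6 in an agostic contact, which the drawing does not show.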